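`C[C@:2]1(c2ccc(F)cc2)[CH:7]=[CH:6][O:1]1>>C/[C:2](c1ccc(F)cc1)=[CH:7]/[CH:6]=[O:1]`

`C[C@@:2]1(C(F)F)[CH:7]=[CH:6][O:1]1>>C/[C:2](C(F)F)=[CH:7]/[CH:6]=[O:1]`

Read from left to right, both reactions drawn here are of one class: each is a four-electron ring opening of a 2H-oxete.

What stays the same in the 4-fluorophenyl member and the difluoromethyl member is the reacting skeleton. Each reactant contains a four-membered ring made of one oxygen atom and three carbon atoms, with a carbon-carbon double bond inside the ring. Around that ring, O1 is bonded to C2 and to C6, C6 is doubly bonded to C7, and C7 is bonded to C2. In both reactions O1-C2 breaks, which opens the ring, and no new bond forms between atoms that were apart. In the same step, O1-C6 rises to a double bond, C7-C2 rises to a double bond, and C6-C7 drops to a single bond. C2 also carries a methyl group in both members, and C6 and C7 each carry one hydrogen. The one group that is changed stands on C2, an atom of the breaking bond: a 4-fluorophenyl ring in the 4-fluorophenyl member, a difluoromethyl group in the difluoromethyl member. Each product is an open-chain unsaturated aldehyde with C6 as its carbonyl carbon and with C2 still holding both of its groups.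

A barrier means, for both members, the height above the reactant at its lowest located minimum; the energies in both media rest on the geometries optimised in the gas phase; the kind of energy and the level stay the same throughout: electronic energy, at B3LYP-D3(BJ)/def2-SVP; gaps of 1.0 kcal/mol or less are left uncalled.

The 4-fluorophenyl member comes to a barrier of 21.0 kcal/mol in the gas phase, the difluoromethyl member to one of 24.8 kcal/mol, a gap of 3.8 kcal/mol with the 4-fluorophenyl member as the lower.

The 4-fluorophenyl member's barrier stands at 18.6 kcal/mol and the difluoromethyl member's at 23.4 kcal/mol in a conductor-like polarizable continuum model of acetonitrile, a gap of 4.8 kcal/mol with the 4-fluorophenyl member as the lower.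

Between the gas phase and the conductor-like model of acetonitrile the two barriers move by -2.4 kcal/mol (the 4-fluorophenyl member) and -1.4 kcal/mol (the difluoromethyl member); with its sign, as the difluoromethyl member's barrier less the 4-fluorophenyl member's, the gap reads +3.8 kcal/mol and then +4.8 kcal/mol: a move of 1.0 kcal/mol.

Taking the counted pairs of the class together, 368 pairs of 264 reactions, barriers move by 1.8 kcal/mol in the median, gaps by 0.4 kcal/mol, each taken without its sign; in eight of ten pairs the gap moves by 0.9 kcal/mol at most; where the gap is called in the gas phase, in 296 pairs, the order holds in the conductor-like model of acetonitrile in 287, turns in none and is too close to call in 9; the count holds this pair too.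

As for a further pair of this class, what the gap is in the gas phase serves as the estimate in the conductor-like model of acetonitrile, and 0.9 kcal/mol is what eight of ten keep within; a barrier by itself moves by 1.8 kcal/mol in the median, at least twice as far as a gap (0.4 kcal/mol); the 0.9 kcal/mol comes from the spread of the gaps' moves and holds nothing of the error of the continuum model.

Here the gap moves by 1.0 kcal/mol and so lies beyond the 0.9 kcal/mol that eight of ten keep; the 4-fluorophenyl member has the lower barrier in the gas phase and in the conductor-like model of acetonitrile alike: the order holds.

How often such an estimate holds was counted on some computed cases of the class; for further cases it may hold less often.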